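`C[C:4]1=[CH:2][CH2:3][S:9](=O)(=O)[CH2:1][CH:7]=[C:10]1c1ccoc1`

The bonds to track are C3-S9 and C1-S9, in this reaction: `C[C:4]1=[CH:2][CH2:3][S:9](=O)(=O)[CH2:1][CH:7]=[C:10]1c1ccoc1>>C/[C:4]([CH:2]=[CH2:3])=[C:10](\c1ccoc1)[CH:7]=[CH2:1].O=[S:9]=O`. The step drawn here, read from left to right, is a cheletropic loss of sulfur dioxide from a 2,7-dihydrothiepine 1,1-dioxide to a hexa-1,3,5-triene whose middle double bond is cis along the chain. In the triene that forms, the chain runs cis through the middle double bond, so the two other groups on that bond, one of them a methyl group, stand cis to each other; whether the bond is labelled E or Z depends only on the priority ranks of its groups. Worth drawing out once: the reactant `C[C:4]1=[CH:2][CH2:3][S:9](=O)(=O)[CH2:1][CH:7]=[C:10]1c1ccoc1` is a seven-membered ring of six carbons and one sulfur, and going round it from sulfur gives S9, C3, C2, C4, C10, C7, C1 and back to S9. S9 carries two oxygens, each doubly bonded, and its two ring neighbours, C3 and C1, are methylene carbons. The ring has two carbon-carbon double bonds, C2-C4 and C10-C7, joined through the single bond C4-C10. C2 and C7 each bear one hydrogen. C4 bears a methyl group, and C10 bears a furan ring, attached through a furan carbon that is not bonded to the furan oxygen. Both sulfur-carbon bonds are lost: C3-S9 breaks and C1-S9 breaks, and S9 ends up with its two oxygens as sulfur dioxide, `O=S=O`. On one side of the ring, C3-C2 rises to a double bond and C2-C4 drops to a single bond. On the other side, C7-C1 rises to a double bond and C10-C7 drops to a single bond. Between the two sides, C4-C10 rises to a double bond. The open chain `[CH2:3]=[CH:2]/[C:4](C)=[C:10](\[CH:7]=[CH2:1])c1ccoc1` has C3 and C1 as its two methylene ends, each with two hydrogens and one carbon neighbour, and C4-C10 as its middle double bond. Measured from the reactant at its lowest located minimum, the two barriers share one level, B3LYP-D3(BJ)/def2-SVP, which also gave geometries and harmonic frequencies; the gas counts as ideal, 1 atm, 298.15 K; in this class one molecule passes through the saddle point. From electronic to Gibbs free energy a barrier adds three changes: zero-point energy, thermal enthalpy, and entropy times minus the temperature. This step's barrier: 22.2 kcal/mol in electronic energy, 18.3 kcal/mol in free energy; the correction is -3.9 kcal/mol. -1.7 kcal/mol is the entropy term by itself: translation and nearly all rotation of the single molecule carry through to the saddle point unchanged. The class is counted over 109 steps: their median correction is -4.0 kcal/mol, and four in five of them fall between -4.7 kcal/mol and -3.1 kcal/mol; the step told here lies inside that range. A margin of 0.9 kcal/mol around the electronic barrier less 4.0 kcal/mol took in at least four in five of these steps: keep it for a further step. For this step the median correction gives 18.2 kcal/mol, the computed barrier 18.3 kcal/mol: a gap of 0.1 kcal/mol, inside the margin. With the geometries unchanged, a better level, ωB97M-V/def2-TZVP, gives this step an electronic barrier of 39.5 kcal/mol.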